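`C=C/[CH:8]=[CH:3]\[CH:6]=[CH:4]/[CH2:9]C(F)(F)F>>C=C[CH2:8]/[CH:3]=[CH:6]\[CH:4]=[CH:9]\C(F)(F)F`

`C=C/[CH:8]=[CH:3]\[CH:6]=[CH:4]/[CH2:9]C(OC)OC>>C=C[CH2:8]/[CH:3]=[CH:6]\[CH:4]=[CH:9]\C(OC)OC`

Read from left to right, both reactions drawn here are of one class: each is a [1,5]-sigmatropic hydrogen shift.

One thing differs between the two drawings: the group on C9, a trifluoromethyl group in the trifluoromethyl member and a dimethoxymethyl group in the dimethoxymethyl member. Everything else in the chain is the same. Each reactant is an open chain with three conjugated carbon-carbon double bonds. Reading from the vinyl end: the vinyl group sits on C8, C8 is double-bonded to C3, C3 is singly bonded to C6, C6 is double-bonded to C4, and C4 is singly bonded to C9. C9 is the saturated end of the chain, holding H9, a second hydrogen and the varied group. The bond changes are the same in both reactions. H9 moves from C9 to C8: H9-C9 breaks and H9-C8 forms. Along the chain, C9-C4 and C6-C3 each rise to a double bond, while C4-C6 and C3-C8 each drop to a single bond. The varied group therefore stands directly on a reacting atom, the carbon that gives up H9. Each product has C8 as a methylene carbon between the untouched vinyl group and a conjugated diene, and the diene's end at C9 carries one hydrogen and the varied group.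

The zero of both barriers is the reactant at its lowest located minimum; electronic energy and the level B3LYP-D3(BJ)/def2-SVP hold for every barrier here; two barriers that lie 1.0 kcal/mol or less apart count as too close to call; each structure is the one optimised in the gas phase, and the solvent model is laid on it by a single point.

In the gas phase the calculation gives 40.3 kcal/mol for the trifluoromethyl member and 39.3 kcal/mol for the dimethoxymethyl member; with 1.0 kcal/mol between the two, the barriers are too close to call.

In a conductor-like polarizable continuum model of acetonitrile one finds a barrier of 41.5 kcal/mol for the trifluoromethyl member and of 40.2 kcal/mol for the dimethoxymethyl member; the dimethoxymethyl member's is the lower by 1.3 kcal/mol.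

From the gas phase to the conductor-like model of acetonitrile the trifluoromethyl member's barrier moves by +1.2 kcal/mol and the dimethoxymethyl member's by +0.9 kcal/mol: the gap (the dimethoxymethyl member's barrier less the trifluoromethyl member's) goes from -1.0 kcal/mol to -1.3 kcal/mol and so moves by 0.3 kcal/mol.

For the 146 pairs counted in this class, which 105 reactions make up, a gap moves by 0.2 kcal/mol in the median where a barrier moves by 0.4 kcal/mol (sizes alone), and by 0.6 kcal/mol or less in eight pairs of ten; where the gap is called in the gas phase, in 58 pairs, the order holds in the conductor-like model of acetonitrile in 53, turns in none and is too close to call in 5; this pair is among those counted.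

For a further pair of this class, carry the gap over from the gas phase to the conductor-like model of acetonitrile unchanged and allow 0.6 kcal/mol, which covers eight cases of ten; a barrier by itself moves by 0.4 kcal/mol in the median, at least twice as far as a gap (0.2 kcal/mol); these numbers leave aside how near the continuum model comes to the truth.

Worked on this pair: a move of 0.3 kcal/mol, within the 0.6 kcal/mol that eight of ten keep; too close to call in the gas phase, the pair's order is called in the conductor-like model of acetonitrile: the dimethoxymethyl member has the lower barrier.

How often such an estimate holds was counted on some computed cases of the class; for further cases it may hold less often.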